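`CC(=O)[C@@H:6]1[CH:7]=[CH:8][CH2:2][N:1]=[N:4]1`

Two bonds have to break in this step, C6-N4 and C2-N1, and no bond between new partners forms. The reactant `CC(=O)[C@@H:6]1[CH:7]=[CH:8][CH2:2][N:1]=[N:4]1` is a six-membered ring of C6, C7, C8, C2, N1 and N4, with the acetyl group on C6 and C2 as its methylene carbon. Once C6-N4 and C2-N1 are lost, N1 and N4 leave as dinitrogen, `[N:1]#[N:4]`, and N1-N4 rises to a triple bond. In the same step C6-C7 rises to a double bond, C8-C2 rises to a double bond and C7-C8 drops to a single bond. What remains is the open chain `[CH2:2]=[CH:8]/[CH:7]=[CH:6]/C(C)=O`, with the acetyl group at C6 and a methylene end at C2.

The saddle point of this step has the acetyl carbonyl group s-cis to the forming C6-C7 double bond. It and the minima on both sides were optimised at B3LYP-D3(BJ)/def2-SVP in the gas phase, and every other level named below is a single point on those structures. Three questions stay open. How high is the barrier at each level? How large is the reaction energy at each? And how far does each single-point barrier lie from the barrier at the level of the optimisation?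

Unless something else is named, an energy here is an electronic energy at B3LYP-D3(BJ)/def2-SVP in the gas phase, and a barrier is counted from the reactant at its lowest located minimum. For the loss of nitrogen from this ring, the calculation finds a barrier in electronic energy above the reactant at its lowest located minimum at B3LYP-D3(BJ)/def2-SVP in the gas phase that comes to 6.6 kcal/mol. The first single point yields a barrier in electronic energy above the reactant at its lowest located minimum at PBE0-D3(BJ)/def2-TZVP//B3LYP-D3(BJ)/def2-SVP in the gas phase that comes to 8.9 kcal/mol. The remaining two single points carry the name of one functional and differ in basis set. Of these, the first yields a barrier in electronic energy above the reactant at its lowest located minimum at ωB97X-D/def2-SVP//B3LYP-D3(BJ)/def2-SVP in the gas phase that comes to 12.5 kcal/mol. The second yields a barrier in electronic energy above the reactant at its lowest located minimum at ωB97X-D/def2-TZVP//B3LYP-D3(BJ)/def2-SVP in the gas phase that comes to 10.8 kcal/mol.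

Now the two sides of the reaction, with the open chain and dinitrogen apart. The structures of the optimisation carry a -36.2 kcal/mol reaction energy in electronic energy between the separate, relaxed molecules of the two sides at B3LYP-D3(BJ)/def2-SVP in the gas phase. The first single point comes out with a -32.7 kcal/mol reaction energy in electronic energy between the separate, relaxed molecules of the two sides at PBE0-D3(BJ)/def2-TZVP//B3LYP-D3(BJ)/def2-SVP in the gas phase. The pair that shares one functional name gives a -33.0 kcal/mol reaction energy in electronic energy between the separate, relaxed molecules of the two sides at ωB97X-D/def2-SVP//B3LYP-D3(BJ)/def2-SVP in the gas phase. Its second member gives a -39.4 kcal/mol reaction energy in electronic energy between the separate, relaxed molecules of the two sides at ωB97X-D/def2-TZVP//B3LYP-D3(BJ)/def2-SVP in the gas phase.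

That leaves the barriers, each set against the level of the optimisation. For the first single point, in electronic energy in the gas phase, the change from B3LYP-D3(BJ)/def2-SVP to PBE0-D3(BJ)/def2-TZVP//B3LYP-D3(BJ)/def2-SVP raises the barrier, counted from the reactant at its lowest located minimum, by 2.3 kcal/mol. For the second, in electronic energy in the gas phase, the change from B3LYP-D3(BJ)/def2-SVP to ωB97X-D/def2-SVP//B3LYP-D3(BJ)/def2-SVP raises the barrier, counted from the reactant at its lowest located minimum, by 5.9 kcal/mol. And for the third, in electronic energy in the gas phase, the change from B3LYP-D3(BJ)/def2-SVP to ωB97X-D/def2-TZVP//B3LYP-D3(BJ)/def2-SVP raises the barrier, counted from the reactant at its lowest located minimum, by 4.1 kcal/mol.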